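`C[C:6]1=[CH:9][S:8][C@H:2]1c1ccoc1`

C2 carries one hydrogen and a furan ring, attached through a carbon of that furan, and it is a stereocentre in the reactant as drawn. Its two neighbours in the four-membered ring are S8 and C6. C6 bears a methyl group and is joined by a double bond to C9, which carries one hydrogen and is bonded to S8. The ring is therefore made up of C2, C6, C9 and S8, with sulfur as its one heteroatom. Two ring atoms, C2 and C6, carry substituents; C9 has only its hydrogen, and S8 has nothing beyond its two ring bonds. The reaction as drawn is `C[C:6]1=[CH:9][S:8][C@H:2]1c1ccoc1>>C/[C:6]([CH:9]=[S:8])=[CH:2]\c1ccoc1`.

As drawn, from left to right, this step is a four-electron ring opening of a 2H-thiete.

Set side by side, the two structures show what must change. S8-C2 breaks, and the four-membered ring is gone on the product side. C6-C2 rises to a double bond, S8-C9 rises to a double bond, and C9-C6 drops to a single bond. The methyl group stays on C6, and the hydrogen and the furan ring stay on C2. The furan ring is drawn alike on both sides, and the stereocentre at C2 is absent from the product, which has a double bond with defined geometry at that atom instead.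

The path can now be followed from the reactant end. What follows is electronic energy at B3LYP-D3(BJ)/def2-SVP in the gas phase, with each barrier counted from the minimum at the reactant end of the path, wherever nothing else is named. By bond order is meant the Wiberg bond order in the IAO basis.

The bond to watch is S8-C2. 25% of the way along the stretch of the path in which the bonds change, the electronic energy at B3LYP-D3(BJ)/def2-SVP in the gas phase lies 11.5 kcal/mol above the minimum at the reactant end of the path; S8-C2 measures 2.22 Å (bond order 0.79).

Where does the transition state lie? The transition state comes at 55% of the stretch of the path in which the bonds change.

How high does the transition state stand? The climb to it comes out as a barrier of 16.2 kcal/mol at B3LYP-D3(BJ)/def2-SVP in the gas phase, in electronic energy, above the minimum at the reactant end of the path, beside a barrier of 23.6 kcal/mol at ωB97M-V/def2-TZVP//B3LYP-D3(BJ)/def2-SVP in the gas phase, in electronic energy, above the minimum at the reactant end of the path.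

How far has the breaking bond S8-C2 changed at the transition state? At the transition state the breaking bond stands at 51% of its change in bond order; under 40% counts as early and over 60% as late, so it is central; the per cent of the stretch measures something else, the place on the way.

At what place on the way does S8-C2 reach the middle of its change? S8-C2 has made half of its change by 54% of the stretch of the path in which the bonds change. Along the path the bonds change in one stage.

The atoms to look at now are again S8 and C2. 100% of the way along the stretch of the path in which the bonds change, the electronic energy at B3LYP-D3(BJ)/def2-SVP in the gas phase lies 6.8 kcal/mol above the minimum at the reactant end of the path; S8-C2 measures 2.81 Å (bond order 0.17).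

At 100% of that stretch the path is not yet at its end: the energy there lies 17.7 kcal/mol above the minimum at the product end of the path. The step has a -10.9 kcal/mol reaction energy at B3LYP-D3(BJ)/def2-SVP in the gas phase, in electronic energy, between the minima at the two ends of the path. With the geometries unchanged, a better level, ωB97M-V/def2-TZVP, gives this step a reaction energy of -3.4 kcal/mol.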